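The labels in `C[C@@H:2](Cc1ccccc1)[C:1](=O)[CH:5]=[N+:9]=[N-:6]>>C[C@@H:2](Cc1ccccc1)[CH:5]=[C:1]=O.[N:9]#[N:6]` name the bonds at stake: C2-C5 forms, C2-C1 breaks and C5-N9 breaks. As drawn, from left to right, this step is a Wolff rearrangement. The starting material, `C[C@@H:2](Cc1ccccc1)[C:1](=O)[CH:5]=[N+:9]=[N-:6]`, is a diazo ketone. Its carbonyl carbon C1 carries the oxygen and stands between two carbons, C2 and C5. C2 is a stereocentre bearing a methyl group, a benzyl group and a hydrogen. C5 bears a hydrogen and the diazo unit, in which N9 is drawn with the positive charge and the end atom N6 with the negative charge. On the product side stand two separate molecules. One is the ketene `C[C@H:2]([CH:5]=[C:1]=O)Cc1ccccc1`, and the other is dinitrogen, `[N:9]#[N:6]`. C2-C5 is the new bond: C2 is now attached to C5, the carbon that held the nitrogens. C2-C1 is gone, and C1 has its oxygen and C5 as its partners. C5-N9 breaks, and N9 and N6 leave as a pair. C1-C5 rises to a double bond, next to the carbon-oxygen double bond at C1. N9-N6, drawn double in the reactant, is a triple bond in dinitrogen, and both formal charges are gone. The comparison is of electronic energies in the gas phase; the geometries come from B3LYP-D3(BJ)/def2-SVP and stay the same at both levels; each reaction energy is taken between the separate, relaxed molecules of the two sides. For this step the calculation gives a reaction energy of -24.8 kcal/mol at B3LYP/def2-SVP and of -20.7 kcal/mol at B3LYP-D3(BJ)/def2-SVP; the shift is +4.1 kcal/mol. Among the 110 steps counted for this class, the median shift is +3.0 kcal/mol and eight of ten fall between +2.1 kcal/mol and +3.8 kcal/mol; among those counted, this step lies over that span. For a further step of this class, the estimate of the reaction energy at B3LYP-D3(BJ)/def2-SVP is the value at B3LYP/def2-SVP plus 3.0 kcal/mol, allowing 0.9 kcal/mol, as far as that span reaches from the median; it is the shift's spread that the margin measures: how near either level comes to the true value is another matter. Worked on this step, -24.8 kcal/mol plus 3.0 kcal/mol makes -21.8 kcal/mol; the calculation at B3LYP-D3(BJ)/def2-SVP has -20.7 kcal/mol; the difference, 1.1 kcal/mol, is outside the margin. For steps of this kind the more reliable ωB97M-V/def2-TZVP puts the reaction energy about 11 kcal/mol lower than B3LYP-D3(BJ)/def2-SVP does, which would make it about -32 kcal/mol for this step.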